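The chain in `O=[C:9]=[CH:7]/[CH:4]=[C:2](/c1ncco1)[CH:5]=[CH2:8]>>O=[C:9]1[CH2:8][CH:5]=[C:2](c2ncco2)[CH:4]=[CH:7]1` ends on one side in a ketene, with C9 bearing the oxygen and doubly bonded to C7, and on the other side in a vinyl group, with the methylene C8 doubly bonded to C5. C7, C4 and C5 each carry one hydrogen. C2, which stands between C4 and C5, carries an oxazole ring, joined through the ring carbon that lies between nitrogen and oxygen. The step drawn here, read from left to right, is a six-electron ring closure of a dienylketene to a cyclohexa-2,4-dienone. C9-C8 forms, joining the ketene carbon to the methylene end of the chain. C9-C7 drops to a single bond, C7-C4 rises to a double bond, C4-C2 drops to a single bond, C2-C5 rises to a double bond and C5-C8 drops to a single bond. What is new in the product `O=[C:9]1[CH:7]=[CH:4][C:2](c2ncco2)=[CH:5][CH2:8]1` is a ring of six carbons: C9 is now a ring ketone carbon bonded to C7 and C8, and C8 is a ring methylene between C9 and C5. Electronic energies in the gas phase, barriers from the minimum at the reactant end of the path; both levels on geometries from B3LYP-D3(BJ)/def2-SVP. From B3LYP-D3(BJ)/def2-SVP to B3LYP-D3(BJ)/def2-TZVP this step's barrier goes from 6.3 kcal/mol to 7.2 kcal/mol: by +0.9 kcal/mol. Among the 62 steps of its class computed alike the median move is +1.0 kcal/mol; between +0.8 kcal/mol and +1.2 kcal/mol lie eight of ten: this step lies inside that span. For a next step of this class computed alike: add the class's median to the barrier at B3LYP-D3(BJ)/def2-SVP and allow for 0.2 kcal/mol: in eight of ten or more of these steps the sum lay that near the barrier at B3LYP-D3(BJ)/def2-TZVP. On this step itself the barrier at B3LYP-D3(BJ)/def2-SVP lies 0.9 kcal/mol from the one at B3LYP-D3(BJ)/def2-TZVP; the median added brings it to 7.3 kcal/mol, 0.1 kcal/mol away: within the allowance. The 62 steps counted include this step.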